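Notes to self, fragmentation of `C[CH2:1][CH2:4][O:2][CH2:3][NH2:8]`. The ring in which the bonds change runs H8, C1, C4, O2, C3, N8 and back to H8: at the saddle point the reacting atoms form a ring of six atoms. The labelled reaction is `C[CH2:1][CH2:4][O:2][CH2:3][NH2:8]>>[NH:8]=[CH2:3].[O:2]=[CH2:4].C[CH3:1]`.

Reading the drawn structures: H8 starts on the amine nitrogen N8 and ends on C1. N8-H8 breaks and C1-H8 forms. The chain is cut in two places, where C4-C1 breaks and where C3-O2 breaks. What remains of the ether has to make up its valences: C3-N8 rises to a double bond and C4-O2 rises to a double bond. That leaves three products, the imine `C=N`, formaldehyde `C=O` and ethane `CC`. Three bonds break and one bond forms, all in the same step.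

Convention, so that I can still read this later: barriers are counted from the minimum at the reactant end of the path; unless something else is named they are given in electronic energy, in the gas phase, at B3LYP-D3(BJ)/def2-SVP. The saddle point and the minima on both sides were optimised at that level only; every other level is a single point on those structures.

Open questions. How does the barrier differ when the dispersion term is left out and the basis set kept? What do the two levels with the triple-zeta basis set do to it? And how high is the barrier at each level?

Shifts come ahead of the absolute values. Without the dispersion term, in electronic energy in the gas phase, the change from B3LYP-D3(BJ)/def2-SVP to B3LYP/def2-SVP//B3LYP-D3(BJ)/def2-SVP raises the barrier, counted from the minimum at the reactant end of the path, by 1.9 kcal/mol. Next level: in electronic energy in the gas phase, the change from B3LYP-D3(BJ)/def2-SVP to M06-2X/def2-TZVP//B3LYP-D3(BJ)/def2-SVP raises the barrier, counted from the minimum at the reactant end of the path, by 8.7 kcal/mol. The remaining level: in electronic energy in the gas phase, the change from B3LYP-D3(BJ)/def2-SVP to ωB97M-V/def2-TZVP//B3LYP-D3(BJ)/def2-SVP raises the barrier, counted from the minimum at the reactant end of the path, by 7.7 kcal/mol.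

Now the barriers themselves, same order of levels: keeping the structures of the saddle point and of the minima on both sides as B3LYP-D3(BJ)/def2-SVP gave them, the barrier in electronic energy above the minimum at the reactant end of the path in the gas phase is 81.3 kcal/mol at B3LYP-D3(BJ)/def2-SVP, 83.2 kcal/mol at B3LYP/def2-SVP, 90.0 kcal/mol at M06-2X/def2-TZVP and 89.0 kcal/mol at ωB97M-V/def2-TZVP.

Reaction energies, kept apart from the barriers. The geometry's own level yields a reaction energy in electronic energy between the minima at the two ends of the path at B3LYP-D3(BJ)/def2-SVP in the gas phase that comes to 31.8 kcal/mol. With the dispersion term left out the calculation finds a reaction energy in electronic energy between the minima at the two ends of the path at B3LYP/def2-SVP//B3LYP-D3(BJ)/def2-SVP in the gas phase that comes to 30.6 kcal/mol. The third entry is a reaction energy in electronic energy between the minima at the two ends of the path at M06-2X/def2-TZVP//B3LYP-D3(BJ)/def2-SVP in the gas phase that comes to 34.6 kcal/mol. The fourth entry is a reaction energy in electronic energy between the minima at the two ends of the path at ωB97M-V/def2-TZVP//B3LYP-D3(BJ)/def2-SVP in the gas phase that comes to 32.2 kcal/mol.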